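`CN(C)C(=O)C[CH2:8][C:1](=O)[N:5]=[N+:2]=[N-:6]>>CN(C)C(=O)C[CH2:8][N:5]=[C:1]=O.[N:2]#[N:6]`

`COC(=O)OC[CH2:8][C:1](=O)[N:5]=[N+:2]=[N-:6]>>COC(=O)OC[CH2:8][N:5]=[C:1]=O.[N:2]#[N:6]`

The two reactions drawn here belong to one class: read from left to right, each is a Curtius rearrangement.

What stays the same in the dimethylcarbamoyl member and the methoxycarbonyloxy member is the reacting end of the molecule. Each starting material is an acyl azide: the carbonyl carbon C1 carries the azide chain N5, N2, N6, and on its other side it is bonded to the methylene carbon C8. Three drawn bonds change partners in the same way in both reactions. The C8-C1 bond breaks, the C8-N5 bond forms, and the N5-N2 bond breaks. The C1-N5 bond rises to a double bond, and the N2-N6 bond ends up as a triple bond.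

The one change lies along the chain. The dimethylcarbamoyl member carries a dimethylcarbamoyl group, joined through its carbonyl carbon, and the methoxycarbonyloxy member carries a methoxycarbonyloxy group, joined through an oxygen. In both, the group stands on the unlabelled methylene carbon bonded to C8, one carbon away from the nearest reacting atom, and none of its own bonds changes.

The products of each reaction are an isocyanate, with N5 between C8 and C1 and the changed group still on the chain, and a molecule of nitrogen made of N2 and N6.

For either member a barrier is the height above the reactant at its lowest located minimum; no lower barrier is named where the two lie within 1.0 kcal/mol; the level B3LYP-D3(BJ)/def2-SVP and the gas phase apply to every barrier here; each structure is optimised at B3LYP-D3(BJ)/def2-SVP, and the harmonic frequencies are computed on it at the same level; a free energy here means 298.15 K and an ideal gas at 1 atm for every molecule.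

In electronic energy the barrier is 38.7 kcal/mol for the dimethylcarbamoyl member and 37.3 kcal/mol for the methoxycarbonyloxy member; the methoxycarbonyloxy member's is the lower by 1.4 kcal/mol.

In free energy, the dimethylcarbamoyl member has a barrier of 35.4 kcal/mol and the methoxycarbonyloxy member one of 33.2 kcal/mol: the methoxycarbonyloxy member has the lower barrier, by 2.2 kcal/mol.

From electronic energy to free energy the dimethylcarbamoyl member's barrier moves by -3.3 kcal/mol and the methoxycarbonyloxy member's by -4.1 kcal/mol; the gap, the methoxycarbonyloxy member's barrier less the dimethylcarbamoyl member's, goes from -1.4 kcal/mol to -2.2 kcal/mol: a move of 0.8 kcal/mol.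

With 297 pairs of 203 reactions of this class counted, 3.7 kcal/mol is the median size of a barrier's move and 0.4 kcal/mol that of a gap's; eight of ten gaps move by 0.6 kcal/mol or less; counted over the 146 pairs whose gap is called in electronic energy: the same order in free energy in 126, the other order in none, too close to call in 20; this pair is among those counted.

Where a further pair of the class comes in, carry the gap over from electronic energy to free energy unchanged and allow 0.6 kcal/mol, which covers eight cases of ten; the barriers themselves move at least twice as far: 3.7 kcal/mol in the median against 0.4 kcal/mol; these numbers are on the change of the kind of energy alone, not on how true the harmonic treatment is.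

The gap of this pair moves by 0.8 kcal/mol, which lies beyond the 0.6 kcal/mol that covers eight cases of ten; the pair's order holds: the methoxycarbonyloxy member has the lower barrier in electronic energy and in free energy.

How often such an estimate holds was counted on some computed cases of the class; for further cases it may hold less often.

With the geometries unchanged, a better level, ωB97M-V/def2-TZVP, gives electronic barriers of 30.2 kcal/mol for the dimethylcarbamoyl member and 28.9 kcal/mol for the methoxycarbonyloxy member.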